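`COc1ccc(/[N:2]=[CH:4]/[N-:5][N+:1]#[C:3]C)cc1`

I start with the one position that varies: the group on N2. Five groups stand there: 4-methoxyphenyl, 4-nitrophenyl, 2-furyl, trifluoromethyl and phenyl. I write out one member in full, the 4-methoxyphenyl one: `COc1ccc(/[N:2]=[CH:4]/[N-:5][N+:1]#[C:3]C)cc1>>COc1ccc(-[n:2]2[c:3](C)[n:1][n:5][cH:4]2)cc1`.

I read the chain in that reactant. N2 is double-bonded to C4. C4 carries one hydrogen and is joined to N5. N5 is joined to N1, and N1 is triple-bonded to C3, which bears a methyl group. N5 carries the negative formal charge and N1 the positive one. Every member has this same chain. Its two ends meet: C3-N2 forms. That is the one new bond in every member. Then C4-N2 drops to a single bond, N5-C4 rises to a double bond and N1-C3 drops to a double bond. I check the product, `COc1ccc(-n2cnnc2C)cc1`. The new ring has five atoms.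

Now the differences. Whatever varies is bonded directly to N2, one of the two atoms of the new bond. I sort the groups as drawn. Three are six-membered carbon rings: phenyl, 4-methoxyphenyl and 4-nitrophenyl. Two of those carry a further group, methoxy or nitro, on the ring carbon opposite the one bonded to N2. The 2-furyl member is `C[C:3]#[N+:1][N-:5]/[CH:4]=[N:2]/c1ccco1`. Its group is a five-membered ring with one oxygen atom. That ring is joined to N2 at the carbon next to the oxygen. The trifluoromethyl member is `C[C:3]#[N+:1][N-:5]/[CH:4]=[N:2]/C(F)(F)F`. Its group has no ring: N2 is bonded to a carbon bearing three fluorine atoms.

How high is the climb in each member? Does it change with the group? I need energies now. What follows is electronic energy at ωB97M-V/def2-TZVP on geometries from B3LYP-D3(BJ)/def2-SVP in the gas phase wherever nothing else is named, with each barrier counted from the minimum at the reactant end of the path.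

I take the five climbs in one line. In rising order of the barrier in electronic energy above the minimum at the reactant end of the path at ωB97M-V/def2-TZVP//B3LYP-D3(BJ)/def2-SVP in the gas phase: the 4-methoxyphenyl member, 4.5 kcal/mol, and the phenyl member, 4.5 kcal/mol, and the 2-furyl member, 4.9 kcal/mol, and the trifluoromethyl member, 5.0 kcal/mol, and the 4-nitrophenyl member, 5.3 kcal/mol, about the same. The calculation finds a range of 0.8 kcal/mol between the lowest and the highest value of the barrier in electronic energy above the minimum at the reactant end of the path at ωB97M-V/def2-TZVP//B3LYP-D3(BJ)/def2-SVP in the gas phase in the series. Beside it stands a range of 1.0 kcal/mol between the lowest and the highest value of the barrier in electronic energy above the minimum at the reactant end of the path at B3LYP-D3(BJ)/def2-SVP in the gas phase in the series.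

I turn to the other end of the path, where the closed ring lies. How much energy does each member release on the way there? In rising order of the reaction energy in electronic energy between the minima at the two ends of the path at ωB97M-V/def2-TZVP//B3LYP-D3(BJ)/def2-SVP in the gas phase: the 4-methoxyphenyl member, -58.8 kcal/mol; the phenyl member, -57.3 kcal/mol; the 2-furyl member, -52.8 kcal/mol, and the 4-nitrophenyl member, -52.7 kcal/mol, about the same; the trifluoromethyl member, -47.3 kcal/mol.

Next I look at the saddle point itself. How far along the path does it stand? Before I touch lengths and charges, I fix the terms: charges are IAO charges and bond orders are Wiberg bond orders in the IAO basis, at B3LYP-D3(BJ)/def2-SVP. The transition state is early in all five members.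

The distance to ask about is the one between the two ends of the chain. The calculation places C3-N2 at 2.47 Å at the transition state of the 4-methoxyphenyl member, C3-N2 at 2.46 Å at the transition state of the phenyl member and C3-N2 at 2.43 Å at the transition state of the 4-nitrophenyl member. The other two members have C3-N2 at 2.42 Å at the transition state of the 2-furyl member and C3-N2 at 2.39 Å at the transition state of the trifluoromethyl member.

What do the two joining atoms carry at that point? I begin with the atom that bears the methyl group. The saddle points show C3 with a charge of 0.16 e at the transition state of the 4-methoxyphenyl member, C3 with a charge of 0.17 e at the transition state of the phenyl member and C3 with a charge of 0.19 e at the transition state of the 4-nitrophenyl member. The remaining two show C3 with a charge of 0.17 e at the transition state of the 2-furyl member and C3 with a charge of 0.21 e at the transition state of the trifluoromethyl member.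

Then I go to the atom that bears the varied group. In rising order of the charge on N2 at the transition state: the trifluoromethyl member, -0.42 e; the 4-methoxyphenyl member, -0.35 e, and the 4-nitrophenyl member, -0.35 e, and the phenyl member, -0.35 e, and the 2-furyl member, -0.34 e, about the same.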